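Two reactions, and a sceptic wants to know what can be claimed about them before any energy is read. One is the cyclopentyl member, `O=[C:2]=[C:8](Cl)Cl.C[C:1]#[C:9]C1CCCC1>>C[C:1]1=[C:9](C2CCCC2)[C:8](Cl)(Cl)[C:2]1=O`. The other is the trifluoromethyl member, `O=[C:2]=[C:8](Cl)Cl.C[C:1]#[C:9]C(F)(F)F>>C[C:1]1=[C:9](C(F)(F)F)[C:8](Cl)(Cl)[C:2]1=O`. What is the same in these two drawings? Both start from one molecule, `O=[C:2]=[C:8](Cl)Cl`, a ketene with two chlorines on C8 and the carbonyl carbon C2 bonded to it. Both bring in an alkyne that has a methyl group on C1. Five other members do the same: the benzyl, tert-butyl, dimethoxymethyl, methoxymethyl and ethyl members, the benzyl one with the alkyne `CC#CCc1ccccc1`.

Which bonds have to change? The drawings settle that for all seven. Two new bonds form, C8-C9 and C2-C1. C8-C2 drops to a single bond, and C1-C9 drops to a double bond. Each product holds a four-membered ring that contains a carbonyl group and a carbon with two chlorines.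

What differs, then, and where does it sit? There is one place of difference: the group on C9. That group stands directly on a reacting atom, at one end of the new bond C8-C9, and in the product it sits on the ring carbon bonded to C8. The methyl group on C1 is common to every member.

Every varied group is joined to C9 through a carbon, which leaves the question of what that carbon carries. The drawings allow two sortings. By hydrogens: in the ethyl, benzyl and methoxymethyl members it is a methylene carbon, in the cyclopentyl and dimethoxymethyl members it carries one hydrogen, and in the tert-butyl and trifluoromethyl members it carries none. By other atoms: the ethyl, benzyl, cyclopentyl and tert-butyl members have carbon and hydrogen alone on it, the methoxymethyl member has one oxygen, the dimethoxymethyl member two oxygens and the trifluoromethyl member three fluorines. Neither sorting is a result yet. Does either have anything to do with the height of the barrier?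

For that, the heights have to be known, and a convention has to stand: unless the sentence names something else, read every energy as electronic energy at ωB97M-V/def2-TZVP on geometries from B3LYP-D3(BJ)/def2-SVP in the gas phase and every barrier as measured from the complex of the two partners. How wide is the gap that needs attention? The seven barriers span a range of 13.0 kcal/mol between the lowest and the highest value of the barrier in electronic energy above the complex of the two partners at ωB97M-V/def2-TZVP//B3LYP-D3(BJ)/def2-SVP in the gas phase in the series. Each member's place is the next thing to pin down. In rising order of the barrier in electronic energy above the complex of the two partners at ωB97M-V/def2-TZVP//B3LYP-D3(BJ)/def2-SVP in the gas phase: the cyclopentyl member, 14.6 kcal/mol; the ethyl member, 15.8 kcal/mol, and the tert-butyl member, 15.8 kcal/mol, and the methoxymethyl member, 16.7 kcal/mol, about the same; the benzyl member, 18.0 kcal/mol; the dimethoxymethyl member, 21.1 kcal/mol; the trifluoromethyl member, 27.6 kcal/mol. A careful reader asks for the same spread from the method behind the geometries, and the calculation supplies a range of 11.3 kcal/mol between the lowest and the highest value of the barrier in electronic energy above the complex of the two partners at B3LYP-D3(BJ)/def2-SVP in the gas phase in the series.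

Is the height of the barrier just a copy of the energy that the whole reaction releases? The two reactions drawn at the start allow a check. The calculation has a reaction energy for the cyclopentyl member of -53.2 kcal/mol in electronic energy between the minima at the two ends of the path at ωB97M-V/def2-TZVP//B3LYP-D3(BJ)/def2-SVP in the gas phase. Beside it stands a reaction energy for the trifluoromethyl member of -51.5 kcal/mol in electronic energy between the minima at the two ends of the path at ωB97M-V/def2-TZVP//B3LYP-D3(BJ)/def2-SVP in the gas phase.

What has to be known next is the state of the two new bonds at the saddle point. Do they come on evenly, and how far along the path does that point lie? One more convention is needed here: charges are IAO charges and bond orders are Wiberg bond orders in the IAO basis, at B3LYP-D3(BJ)/def2-SVP. On the position of the saddle point, the transition state is early in all seven members. Take the cyclopentyl reaction drawn at the start: C8-C9 has covered 10% of the way to its product bond order at the transition state of the cyclopentyl member, and C2-C1 has covered 55% of the way to its product bond order. Now the trifluoromethyl reaction: C8-C9 has covered 15% of the way to its product bond order at the transition state of the trifluoromethyl member, and C2-C1 has covered 54% of the way to its product bond order.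

That leaves the atoms of the bond C8-C9, the one that stands beside the varied group. What charge does C8 carry in each member? In rising order of the charge on C8 at the transition state: the benzyl member, -0.22 e, and the cyclopentyl member, -0.21 e, and the ethyl member, -0.21 e, and the methoxymethyl member, -0.21 e, and the tert-butyl member, -0.21 e, about the same; the dimethoxymethyl member, -0.18 e, and the trifluoromethyl member, -0.18 e, about the same. And C9, the atom that bears the varied group? In rising order of the charge on C9 at the transition state: the trifluoromethyl member, -0.01 e; the dimethoxymethyl member, 0.07 e, and the methoxymethyl member, 0.07 e, about the same; the benzyl member, 0.10 e, and the ethyl member, 0.10 e, and the tert-butyl member, 0.11 e, and the cyclopentyl member, 0.12 e, about the same. Does the charge on C9 at the transition state go along with the barrier here?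

Among the seven members, in eleven of the twelve pairs that differ in both, the lower barrier in electronic energy above the complex of the two partners at ωB97M-V/def2-TZVP//B3LYP-D3(BJ)/def2-SVP in the gas phase goes with the more positive charge on C9 at the transition state, in the other one with the more negative; in six further pairs the barrier differs though that charge does not.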